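The question is this: when the azide and the alkene below add to one another, which of the two possible orientations has the lower barrier, and how do the two transition states compare?

The azide is `C=C[N:1]=[N+:3]=[N-:6]`: a chain of three nitrogens in which N1 carries the vinyl group, N3 in the middle bears the formal positive charge, and N6 at the end bears the formal negative charge and has no substituent. The alkene is `CS(=O)(=O)/[CH:5]=[CH:4]/C`: C5 carries the methylsulfonyl group, C4 carries the methyl group, each also holds one hydrogen, and the two are joined by a double bond with the groups trans as drawn. N1 and N6, the two ends of the chain, are the atoms that reach the alkene, and C4 and C5 are the atoms that receive them, so a five-membered ring closes with N3 inside it.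

Two pairings are possible. In `C=C[N:1]=[N+:3]=[N-:6].CS(=O)(=O)/[CH:5]=[CH:4]/C>>C=C[N:1]1[N:3]=[N:6][C@@H:5](S(C)(=O)=O)[C@@H:4]1C`, N1-C4 forms and N6-C5 forms; the methylsulfonyl-bearing carbon ends up at the terminal nitrogen, and the methyl-bearing carbon sits on the vinyl-bearing nitrogen. In `C=C[N:1]=[N+:3]=[N-:6].CS(=O)(=O)/[CH:5]=[CH:4]/C>>C=C[N:1]1[N:3]=[N:6][C@@H:4](C)[C@@H:5]1S(C)(=O)=O`, N1-C5 forms and N6-C4 forms; the methylsulfonyl-bearing carbon now ends up at the substituted nitrogen, and the methyl-bearing carbon at N6. On both paths C4-C5 and N1-N3 each drop to a single bond, and the two rings differ in where the two groups stand.

From the structures one would expect the sulfonyl group to pull electrons out of the double bond. The forecaster reasoned that the azide would be the electron-richer partner and that its occupied orbital would concentrate on N1. The forecaster reasoned that the empty orbital of the alkene would have its largest lobe on C4. N1 should then bond to C4 and N6 to C5, large lobe to large lobe. The forecaster argued that the smaller methyl group should stand next to N1. The forecaster expected that the methylsulfonyl-bearing carbon at terminal nitrogen path would have the lower barrier.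

For the energies that enter now, here the level is ωB97M-V/def2-TZVP//B3LYP-D3(BJ)/def2-SVP in the gas phase, energies are told in electronic energy and a barrier is measured from the separated molecules, save where something else is named. As to the barriers, the blind forecast that the methylsulfonyl-bearing carbon at terminal nitrogen path would have the lower barrier does not hold: the barrier in electronic energy above the separated molecules at ωB97M-V/def2-TZVP//B3LYP-D3(BJ)/def2-SVP in the gas phase on the methylsulfonyl-bearing carbon at substituted nitrogen path, 19.1 kcal/mol, and that on the methylsulfonyl-bearing carbon at terminal nitrogen path, 18.7 kcal/mol, are about the same.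

Next come the two saddle points and their forming bonds. One shows N1-C4 at 2.13 Å and N6-C5 at 2.21 Å at the transition state of the methylsulfonyl-bearing carbon at terminal nitrogen path. The other shows N1-C5 at 2.11 Å and N6-C4 at 2.06 Å at the transition state of the methylsulfonyl-bearing carbon at substituted nitrogen path. By bond order is meant the Wiberg bond order in the IAO basis, at B3LYP-D3(BJ)/def2-SVP. How far have the forming bonds come on that scale? The mean share of their change in bond order that the two forming bonds have made at the transition state of the methylsulfonyl-bearing carbon at substituted nitrogen path, 38%, and that at the transition state of the methylsulfonyl-bearing carbon at terminal nitrogen path, 33%, are about the same. For the position of the saddle points along the reaction, the transition state is early in both paths. And how evenly do the two new bonds of each path grow? The synchronicity at the transition state of the methylsulfonyl-bearing carbon at terminal nitrogen path, 0.98, is larger than that at the transition state of the methylsulfonyl-bearing carbon at substituted nitrogen path, 0.91. Taking N1-C4 and N6-C5 on their own, N1-C4 and N6-C5 are about equally far along at the transition state of the methylsulfonyl-bearing carbon at terminal nitrogen path.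

Back to the energies, with the two saddle points set side by side: the barrier in electronic energy above the separated molecules at ωB97M-V/def2-TZVP//B3LYP-D3(BJ)/def2-SVP in the gas phase of the methylsulfonyl-bearing carbon at terminal nitrogen path and that of the methylsulfonyl-bearing carbon at substituted nitrogen path lie 0.4 kcal/mol apart, which counts as about the same. The methylsulfonyl-bearing carbon at terminal nitrogen path and the methylsulfonyl-bearing carbon at substituted nitrogen path lie too close to name a winner.

The two products are `C=C[N:1]1[N:3]=[N:6][C@@H:5](S(C)(=O)=O)[C@@H:4]1C` and `C=C[N:1]1[N:3]=[N:6][C@@H:4](C)[C@@H:5]1S(C)(=O)=O`, each with the ring of N1, N3, N6, C5 and C4 and with the vinyl group still on N1. For these end points, the reaction energy in electronic energy between the separate, relaxed molecules of the two sides at ωB97M-V/def2-TZVP//B3LYP-D3(BJ)/def2-SVP in the gas phase on the methylsulfonyl-bearing carbon at terminal nitrogen path, -33.2 kcal/mol, is lower than that on the methylsulfonyl-bearing carbon at substituted nitrogen path, -31.6 kcal/mol. The calculation also sets the two barriers side by side on a second footing, where the barrier in electronic energy above the separated molecules at B3LYP-D3(BJ)/def2-SVP in the gas phase on the methylsulfonyl-bearing carbon at substituted nitrogen path, 10.7 kcal/mol, and that on the methylsulfonyl-bearing carbon at terminal nitrogen path, 11.6 kcal/mol, are about the same.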